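Reaction for these notes: `O=c1o[c:6](C(F)(F)F)[cH:1][cH:9][cH:7]1.FC(F)(F)[C:5]#[CH:3]>>O=C1O[C@:6]2(C(F)(F)F)[CH:1]=[CH:9][C@H:7]1[C:5](C(F)(F)F)=[CH:3]2`. As drawn, from left to right, this step is a Diels-Alder reaction of a 2-pyrone with an alkyne.

Groups at the reacting atoms, as drawn. The pyrone ring runs from the carbonyl carbon to the ring oxygen, then C6, C1, C9 and C7, and back to the carbonyl carbon: six ring atoms. C6 carries a trifluoromethyl group and has the ring oxygen as its neighbour. C7 carries a hydrogen and has the carbonyl carbon as its neighbour. C1 and C9 each carry a hydrogen and link those two ends. The alkyne is a terminal one: C3 carries a hydrogen, and C5 carries a second trifluoromethyl group.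

Two bonds form, C7-C5 and C6-C3. The pairing as drawn: C6, the ring carbon with the trifluoromethyl group, bonds to C3, the alkyne carbon with the hydrogen; C7, the ring carbon with the hydrogen, bonds to C5, the alkyne carbon with the trifluoromethyl group. No bond breaks in this step. Written with localised double bonds, the pyrone has them at C1-C6 and C7-C9. Each of these drops to a single bond, and C9-C1 rises to a double bond. C5-C3, the triple bond of the alkyne, drops to a double bond.

In the product C6 and C7 are bridgeheads, linked by three two-atom bridges: the ester link of ring oxygen and carbonyl carbon, the pair C1 and C9, and the pair C3 and C5. C6 now bears the ring oxygen, its trifluoromethyl group, C1 and C3; C7 bears its hydrogen, the carbonyl carbon, C9 and C5.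

Both barriers count from the separated molecules, at B3LYP-D3(BJ)/def2-SVP in the gas phase, with geometries and harmonic frequencies of that level; in this class two molecules meet at the saddle point. The energy that vibrations keep at absolute zero, the zero-point energy, differs between starting point and saddle point: that difference is added. 15.1 kcal/mol in electronic energy, 15.6 kcal/mol with zero-point energy: a correction of +0.5 kcal/mol. Four in five of 157 counted reactions of the class show a correction from +0.5 kcal/mol to +1.0 kcal/mol, median +0.7 kcal/mol. Among these reactions a correction of +0.7 kcal/mol brought the electronic barrier to the one with zero-point energy, within a margin of 0.3 kcal/mol, in at least four cases in five. For this reaction the sum is 15.8 kcal/mol, the computed barrier 15.6 kcal/mol: a gap of 0.2 kcal/mol, inside the margin.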